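Start with the groups on and next to the reacting atoms, as drawn: `C/[N:1]=[C:5](\C)[O:4][c:8]1ccc(C=O)cc1>>C[N:1]([C:5](C)=[O:4])[c:8]1ccc(C=O)cc1`. As drawn, from left to right, this step is a Chapman rearrangement. What do you see on the left? N1 carries a methyl group and stands in a double bond to C5. C5 carries a second methyl group and a single bond to O4. O4 in turn is bonded to C8, a carbon of a six-membered benzene ring, and that ring has a formyl group on the carbon para to C8. N1 and C8 stand at the two ends of the chain N1, C5, O4, C8, with no bond between them.

Now, what must change? Ask yourself which atom holds the ring on each side. On the left it is O4; on the right it is N1. C8-O4 breaks and C8-N1 forms, and these are the two bonds that are lost or made outright. What about the bonds within the chain? C5-N1 drops to a single bond, and O4-C5 rises to a double bond. C5 is bonded to the same three atoms on both sides: N1, O4 and the carbon of its methyl group.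

Where does that leave the product? N1 now bears three carbons: its methyl group, C5 and C8. O4 is now a carbonyl oxygen on C5, and the new group is a tertiary amide. And the formyl group? It stands para to C8 on both sides, and none of its bonds changes.

Gas phase, electronic energies, barriers from the reactant at its lowest located minimum; the geometries come from B3LYP-D3(BJ)/def2-SVP. 36.2 kcal/mol at B3LYP-D3(BJ)/def2-SVP, 36.0 kcal/mol at B3LYP-D3(BJ)/def2-TZVP: this step's barrier moves by -0.2 kcal/mol between the two. Of its class 102 steps are computed alike: for them that move has a median of -0.5 kcal/mol, and eight of ten lie between -1.8 kcal/mol and +0.1 kcal/mol: this step lies inside that span. The class's median move, -0.5 kcal/mol, is small: what counts on a next step of this class computed alike is the allowance: the barrier at B3LYP-D3(BJ)/def2-SVP with the median added came within 1.3 kcal/mol of the barrier at B3LYP-D3(BJ)/def2-TZVP in eight of ten or more of these steps. This step's own sum, 35.7 kcal/mol, misses its barrier at B3LYP-D3(BJ)/def2-TZVP by 0.3 kcal/mol: within the allowance.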